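On seeing `CCC[O:8][CH2:4][CH3:9]`, the forecaster thought of a fragmentation at one carbon. C4 carries the ether oxygen O8, the hydrogen H4 and the methyl carbon C9. In the reaction `CCC[O:8][CH2:4][CH3:9]>>CCC[O+:8]=[CH-:4].[CH4:9]` the bond C4-H4 breaks, the bond C4-C9 breaks, and the bond C9-H4 forms. Methane, `[CH4:9]`, leaves, and `[CH-:4]=[O+:8]CCC` remains with a carbon that holds two partners only. The three reacting atoms C4, H4 and C9 make a ring of three atoms at the transition state.

What would one have to know to guess the barrier? The forecaster reasoned that two strong bonds at C4 are given up while a single new bond to hydrogen is won. It thought that donation from the lone pair on oxygen would give back part of the cost. The forecaster argued that the reverse step, insertion of the divalent carbon into methane, should need its own climb. It expected the forward barrier to stand above the energy of the products by that extra climb, since the hydrogen would have to cross a tight triangle.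

What of the geometry? The forecaster reasoned that a step so costly in energy should have a saddle point that looks like the products. It expected the bond between C4 and C9 to be stretched beyond a normal single bond. It expected the bond from C4 to H4 to be elongated too, with the hydrogen bridging the two carbons.

Now the calculation. Does the change happen in one go? According to the calculation, the path runs in one stage. Where do the three bonds start? The calculation gives C4-H4 measuring 1.11 Å at the reactant end of the path and C4-C9 measuring 1.53 Å. Where do they stand at the top? There the calculation finds C9-H4 at 1.42 Å and C4-H4 at 1.22 Å and C4-C9 at 2.27 Å at the transition state. The hydrogen has two carbon neighbours, and in the computed geometry C9-H4 at the transition state, 1.42 Å, is longer than C4-H4, 1.22 Å.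

Lengths alone do not say how much bonding is left. A word on the measures used: the bond orders are of Wiberg's kind, in the IAO basis and the charges are IAO charges, at B3LYP-D3(BJ)/def2-SVP. By these measures the calculation gives a C4-H4 bond order of 0.62 at the transition state and a C4-C9 bond order of 0.57. The new bond shows a C9-H4 bond order of 0.32. The bond to oxygen is the fourth to ask about, and the calculation gives an O8-C4 bond order of 1.21. How far along is the whole change? In the calculation, the three forming and breaking bonds have made 37% of their change in bond order on average.

Does charge move as well? For the carbon that stays, the calculation gives C4 with a charge of -0.02 e at the reactant end of the path and C4 with a charge of -0.17 e at the transition state. For the methyl carbon it gives C9 with a charge of -0.40 e at the reactant end of the path and C9 with a charge of -0.51 e at the transition state.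

Only now does the energy come in, and it needs a convention: what follows is electronic energy at ωB97M-V/def2-TZVP on geometries from B3LYP-D3(BJ)/def2-SVP in the gas phase wherever nothing else is named, with each barrier counted from the minimum at the reactant end of the path. The calculation gives an 87.2 kcal/mol barrier in electronic energy above the minimum at the reactant end of the path at ωB97M-V/def2-TZVP//B3LYP-D3(BJ)/def2-SVP in the gas phase. For the step from end to end it gives a reaction energy of 62.9 kcal/mol in electronic energy between the minima at the two ends of the path at ωB97M-V/def2-TZVP//B3LYP-D3(BJ)/def2-SVP in the gas phase.

The guesses can now be taken one by one. On the height of the climb: the blind forecast of 89.0 kcal/mol for the barrier in electronic energy above the minimum at the reactant end of the path at ωB97M-V/def2-TZVP//B3LYP-D3(BJ)/def2-SVP in the gas phase came out 1.8 kcal/mol too high, which counts as a hit. On the bond from C4 to hydrogen: the blind forecast of 1.35 Å for C4-H4 at the transition state came out 0.13 Å too long, which counts as a hit. On the bond between the two carbons: the forecast of 2.15 Å for C4-C9 came out 0.12 Å too short, which counts as a hit. On the place of the saddle point along the path: the blind forecast that the transition state would be late does not hold: the saddle point is early.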